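The forecaster saw the structures of the two molecules, the bonds that change, the level, the medium and what was asked, and it saw no number of the calculation. Partner A is `C=[C:2]=[CH:4][CH:7](C)N`, which bears C2, H7, C4 and C7, and partner B is `[CH2:5]=[C:6](C)C`, which bears C5 and C6.

What must happen can be read from the drawing. C7 carries a methyl group, the amino group and H7, and it is joined to C4, which stands next to C2, the central carbon of the cumulated double bonds. In partner B, C6 bears two methyl groups and C5 is the methylene end. H7 moves from C7 to C5: C7-H7 breaks, C5-H7 forms and C6-C2 forms. C7-C4 rises to a double bond, while C2-C4 and C6-C5 each drop to a single bond. The reacting atoms form a ring of six atoms at the transition state.

How high should the barrier be? The forecaster reasoned that this is a thermal ene reaction, with partner A as the ene component and partner B as the enophile. It reasoned that partner B would offer no low-lying acceptor orbital to drive the cyclic shift of six electrons. The forecaster expected a further cost from building a quaternary centre at C6. It expected help from the amino group on C7, which should weaken C7-H7 and stabilise the emerging enamine. It expected more help from the cumulated system giving way to a conjugated diene. It concluded that this help would fall short of making the step easy.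

What should the transition state look like? The forecaster pictured H7 roughly midway between C7 and C5, with C7-H7 slightly shorter than C5-H7. The forecaster reasoned that the step would release energy through conjugation and the loss of the cumulated system, so that the transition state should not be late. It concluded that the transition state would be central.

Now the calculation, and the energy needed to reach the saddle point. For all that follows, energies are given in electronic energy at ωB97M-V/def2-TZVP//B3LYP-D3(BJ)/def2-SVP in the gas phase, unless something else is named, and a barrier is counted from the separated molecules. One question is how the cost divides between the partners: the 38.4 kcal/mol of electronic energy to distort partner A, the 12.7 kcal/mol of electronic energy to distort partner B and the electronic interaction energy of -22.0 kcal/mol between them add up to the barrier of 29.1 kcal/mol in electronic energy above the separated molecules at B3LYP-D3(BJ)/def2-SVP in the gas phase. For the height of this step, the calculation arrives at a barrier of 38.7 kcal/mol in electronic energy above the separated molecules at ωB97M-V/def2-TZVP//B3LYP-D3(BJ)/def2-SVP in the gas phase. The blind forecast of 37.0 kcal/mol for the barrier in electronic energy above the separated molecules at ωB97M-V/def2-TZVP//B3LYP-D3(BJ)/def2-SVP in the gas phase lies 1.7 kcal/mol under the calculated value and counts as a hit.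

Which way does charge move at the saddle point? For this and for the bonds further on, charges are IAO charges and bond orders are Wiberg bond orders in the IAO basis, at B3LYP-D3(BJ)/def2-SVP. Partner A has given up 0.04 e of charge at the transition state, and partner B has taken up 0.04 e of charge at the transition state. On the orbital side, the gap from the HOMO of partner A to the LUMO of partner B at B3LYP-D3(BJ)/def2-SVP, 6.9 eV, and the gap from the HOMO of partner B to the LUMO of partner A at B3LYP-D3(BJ)/def2-SVP, 7.0 eV, are about the same.

How long are the bonds to the moving hydrogen? On the side of partner B, the path closes with a C5-H7 distance of 1.10 Å at the product end of the path, and the saddle point has a C5-H7 distance of 1.36 Å at the transition state. The forecast of 1.40 Å for C5-H7 is 0.04 Å longer than the calculated value and counts as a hit. On the side of partner A, the path opens with a C7-H7 distance of 1.11 Å at the reactant end of the path, and the optimised saddle point has a C7-H7 distance of 1.39 Å at the transition state. The forecast of 1.32 Å for C7-H7 is 0.07 Å shorter than the calculated value and counts as a hit. The new carbon-carbon contact spans a C6-C2 distance of 2.53 Å, and the path ends with a C6-C2 distance of 1.54 Å at the product end of the path.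

How far has each bond come at the saddle point, and what kind of saddle point is it? The three bonds that change in order alone show C7-C4 with a bond order of 1.21 at the transition state, C2-C4 with a bond order of 1.61 and C6-C5 with a bond order of 1.43. C5-H7 has made 48% of its change in bond order, and C6-C2 has made 26% of its change in bond order. C7-H7 has made 54% of its change in bond order. Along the path the bonds change in one stage. On average the three forming and breaking bonds stand at 43% of their change in bond order at the transition state. The blind forecast that the transition state would be central holds: the saddle point is central.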